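The question asks which bonds change, and between which labelled atoms, in the step `C=[C:9]([C:4](C)=O)/[C:2](C)=[CH:6]\N>>C=[C:9]1[C@H:6](N)[C@:2]1(C)[C:4](C)=O`.

On and next to the reacting atoms, as drawn, sit an acetyl group, two methyl groups, an amino group and a methylene end. What is called its class here: steps of two public data sets, computed anew, whose bonds form, break and change in order between the same elements and in the same pattern as this one's.

The reactant is a chain of four carbons with two carbon-carbon double bonds, and a single bond between C9 and C2 links them. The methylene end is double-bonded to C9, and C2 is double-bonded to C6. C9 bears the acetyl group through C4, its carbonyl carbon, which also carries one of the methyl groups and the oxygen. C9 therefore has three carbon neighbours and no hydrogen. C2 bears the other methyl group and has no hydrogen either. C6, at the other end of the chain, bears one hydrogen and the amino group.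

Two bonds form in this step and one breaks, and a fourth bond changes its order. C4-C9 breaks, which takes the acetyl group off C9. C4-C2 forms, which places that group on the neighbouring carbon. C9-C6 forms between two carbons that the reactant holds apart through C2. C2-C6 drops to a single bond. In the calculation the reacting atoms at the saddle point form a ring of four atoms.

New in the product is a three-membered carbon ring of C2, C6 and C9. C2 now bears the acetyl and methyl groups, C6 bears the amino group and its hydrogen, and C9 carries the methylene end outside the ring.

The geometries come from B3LYP-D3(BJ)/def2-SVP; the barriers, electronic energies in the gas phase, count from the minimum at the reactant end of the path. At M06-2X/def2-TZVP this step's barrier is 85.3 kcal/mol, at ωB97M-V/def2-TZVP 85.8 kcal/mol: a move by +0.5 kcal/mol. Over 256 steps of the class, computed alike, that change has a median of +0.8 kcal/mol; its middle eight tenths run from -0.4 kcal/mol to +2.1 kcal/mol: this step lies inside that span. In eight of ten or more of these steps the class's median, added to the barrier at M06-2X/def2-TZVP, gave the barrier at ωB97M-V/def2-TZVP to within 1.3 kcal/mol: on a next step of the class computed alike allow for that much. For this step too the sum came within the allowance: 86.1 kcal/mol, 0.3 kcal/mol from its barrier at ωB97M-V/def2-TZVP; taken as it is, the barrier at M06-2X/def2-TZVP misses that at ωB97M-V/def2-TZVP by 0.5 kcal/mol; this step is one of the 256 steps counted.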